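How much does the barrier of this step change when I change the level of theory?

Let us begin with the two molecules as drawn, and with what sits on the atoms that react. In `C/[CH:7]=[CH:8]\N` the double bond joins C7 and C8; C7 carries a methyl group and C8 carries an amino group. In `C[CH:3]1O[CH:9]1[CH3:2]` there is a three-membered ring of C3, C9 and an oxygen atom. C3 carries a methyl group, and C9 carries the methyl carbon C2, with H2 as one of the three hydrogens on C2.

The reaction as drawn is `C/[CH:7]=[CH:8]\N.C[CH:3]1O[CH:9]1[CH3:2]>>C[CH2:7][CH:8](N)[CH:3](C)O[CH:9]=[CH2:2]`.

Now read the change from the two sides. C2-H2 breaks and H2-C7 forms, and H2 has thus passed from one molecule to the other. C9-C3 breaks and C3-C8 is a new bond. C8-C7 drops to a single bond and C9-C2 rises to a double bond. The oxygen stays on both C3 and C9, and the ring of the drawn molecule is open in the product. At the saddle point the reacting atoms form a ring of six atoms: H2, C7, C8, C3, C9 and C2.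

The saddle point and the minima on both sides were optimised at B3LYP-D3(BJ)/def2-SVP, and every other level here is a single point on those structures. Two questions are open. What does each change of level do to the barrier, and in which direction? And what is the barrier at each level?

To fix our terms: unless something else is named, an energy here is an electronic energy at B3LYP-D3(BJ)/def2-SVP in the gas phase, and a barrier is counted from the separated molecules.

Begin inside the geometry's own level, where the calculation separates out one term: at B3LYP-D3(BJ)/def2-SVP, in electronic energy, the D3(BJ) dispersion term lowers the barrier, counted from the separated molecules, by 7.6 kcal/mol. Next comes a level with another functional and another basis set. In the calculation, going from B3LYP-D3(BJ)/def2-SVP to M06-2X/def2-TZVP//B3LYP-D3(BJ)/def2-SVP, in electronic energy in the gas phase, raises the barrier, counted from the separated molecules, by 9.2 kcal/mol. Another functional on that same basis set makes the last case. As computed, going from B3LYP-D3(BJ)/def2-SVP to ωB97M-V/def2-TZVP//B3LYP-D3(BJ)/def2-SVP, in electronic energy in the gas phase, raises the barrier, counted from the separated molecules, by 10.5 kcal/mol.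

Those were the shifts, and you asked about the barrier as well. For the barriers themselves, in the same order of levels, the calculation says that keeping the structures of the saddle point and of the minima on both sides as B3LYP-D3(BJ)/def2-SVP gave them, the barrier in electronic energy above the separated molecules in the gas phase is 59.9 kcal/mol at B3LYP-D3(BJ)/def2-SVP, 67.5 kcal/mol at B3LYP/def2-SVP, 69.2 kcal/mol at M06-2X/def2-TZVP and 70.5 kcal/mol at ωB97M-V/def2-TZVP.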